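Take the drawing first: `c1cc[n:7]c(C2OCCO2)c1.C[C:5](=[O:8])[O:2][OH:3]>>c1cc[n+:7]([O-:3])c(C2OCCO2)c1.C[C:5]([OH:8])=[O:2]`. On the left, the ring nitrogen N7 of `c1ccc(C2OCCO2)[n:7]c1` has a carbon next to it that carries a five-membered ring with two oxygens, joined through the carbon that sits between those oxygens. The other neighbour of N7 is a plain ring carbon bearing hydrogen. In `C[C:5](=[O:8])[O:2][OH:3]`, O3 carries H3 and is tied to O2, and O2 is tied to C5, which bears a methyl group and the doubly bonded O8.

The step drawn here, read from left to right, is an oxidation of a pyridine at nitrogen to its N-oxide by a peracid.

N7-O3 forms and H3-O8 forms, while O3-H3 breaks and O3-O2 breaks. On the acid side, O2-C5 rises to a double bond and C5-O8 drops to a single bond.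

The saddle point and the minima on both sides were optimised at B3LYP-D3(BJ)/def2-SVP in the gas phase, and every other level here is a single point on those geometries. How high is the barrier for handing O3 over to N7? And what does each of the other levels give for this one saddle point?

What follows is electronic energy at B3LYP-D3(BJ)/def2-SVP in the gas phase wherever nothing else is named, with each barrier counted from the separated molecules. For the step as optimised, the calculation gives a barrier of 8.0 kcal/mol in electronic energy above the separated molecules at B3LYP-D3(BJ)/def2-SVP in the gas phase.

One single point brings a barrier of 12.7 kcal/mol in electronic energy above the separated molecules at B3LYP/6-31G(d)//B3LYP-D3(BJ)/def2-SVP in the gas phase. Its partner on the same basis set has a barrier of 7.5 kcal/mol in electronic energy above the separated molecules at B3LYP-D3(BJ)/6-31G(d)//B3LYP-D3(BJ)/def2-SVP in the gas phase. Another functional, on the basis set of the geometry, comes to a barrier of 12.4 kcal/mol in electronic energy above the separated molecules at PBE0-D3(BJ)/def2-SVP//B3LYP-D3(BJ)/def2-SVP in the gas phase. One of the two remaining levels has a barrier of 21.2 kcal/mol in electronic energy above the separated molecules at M06-2X/6-311+G(d,p)//B3LYP-D3(BJ)/def2-SVP in the gas phase. The last one brings a barrier of 20.2 kcal/mol in electronic energy above the separated molecules at ωB97X-D/def2-TZVP//B3LYP-D3(BJ)/def2-SVP in the gas phase.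

What about the step as a whole, from the separate molecules on the left to those on the right? Starting once more from the geometry's own level, the calculation puts down a -25.7 kcal/mol reaction energy in electronic energy between the separate, relaxed molecules of the two sides at B3LYP-D3(BJ)/def2-SVP in the gas phase. The first single point has a -22.4 kcal/mol reaction energy in electronic energy between the separate, relaxed molecules of the two sides at B3LYP/6-31G(d)//B3LYP-D3(BJ)/def2-SVP in the gas phase. Its partner brings a -22.9 kcal/mol reaction energy in electronic energy between the separate, relaxed molecules of the two sides at B3LYP-D3(BJ)/6-31G(d)//B3LYP-D3(BJ)/def2-SVP in the gas phase. Next in the same order stands a -27.6 kcal/mol reaction energy in electronic energy between the separate, relaxed molecules of the two sides at PBE0-D3(BJ)/def2-SVP//B3LYP-D3(BJ)/def2-SVP in the gas phase. After that comes a -24.0 kcal/mol reaction energy in electronic energy between the separate, relaxed molecules of the two sides at M06-2X/6-311+G(d,p)//B3LYP-D3(BJ)/def2-SVP in the gas phase. The last entry is a -24.3 kcal/mol reaction energy in electronic energy between the separate, relaxed molecules of the two sides at ωB97X-D/def2-TZVP//B3LYP-D3(BJ)/def2-SVP in the gas phase.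

Now back to the barrier, with each level set against the geometry's own, in the same order as before. Going from B3LYP-D3(BJ)/def2-SVP to B3LYP/6-31G(d)//B3LYP-D3(BJ)/def2-SVP, in electronic energy in the gas phase, raises the barrier, counted from the separated molecules, by 4.7 kcal/mol. For its partner on that basis set, going from B3LYP-D3(BJ)/def2-SVP to B3LYP-D3(BJ)/6-31G(d)//B3LYP-D3(BJ)/def2-SVP, in electronic energy in the gas phase, moves the barrier, counted from the separated molecules, by 0.5 kcal/mol, which counts as about the same. Next in line, going from B3LYP-D3(BJ)/def2-SVP to PBE0-D3(BJ)/def2-SVP//B3LYP-D3(BJ)/def2-SVP, in electronic energy in the gas phase, raises the barrier, counted from the separated molecules, by 4.4 kcal/mol. Of the two remaining levels, the first is this one: going from B3LYP-D3(BJ)/def2-SVP to M06-2X/6-311+G(d,p)//B3LYP-D3(BJ)/def2-SVP, in electronic energy in the gas phase, raises the barrier, counted from the separated molecules, by 13.2 kcal/mol. And at the end of the row, going from B3LYP-D3(BJ)/def2-SVP to ωB97X-D/def2-TZVP//B3LYP-D3(BJ)/def2-SVP, in electronic energy in the gas phase, raises the barrier, counted from the separated molecules, by 12.2 kcal/mol.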